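I start with what is drawn. The reactant is `COC/[CH:7]=[CH:8]/[CH2:2][O:9][CH:5]=[CH2:6]`. O9 links a vinyl group, C5 and C6, to an allyl unit, C2, C8 and C7. C7 carries a methoxymethyl group. C6 is a bare methylene end. The product is `COC[C@H:7]([CH2:6][CH:5]=[O:9])[CH:8]=[CH2:2]`, an aldehyde with a terminal alkene.

I walk through the bonds. C6-C7 forms. O9-C2 breaks. C5-O9 rises to a double bond, and C2-C8 rises to a double bond. C6-C5 drops to a single bond, and C8-C7 drops to a single bond. The reacting atoms form a ring of six atoms at the saddle point, and its shape is a boat.

What would one say without a calculation? The forecaster reasoned that one cyclic event with no intermediate should keep the climb moderate. It thought the unsubstituted vinyl part would add no electronic push. The forecaster expected the group on C7 to add a little, and it judged the remote ether oxygen unable to help. It assumed that a boat would cost several units over a chair. For the reaction energy, the forecaster argued that trading a carbon-carbon pi bond for a carbonyl pi bond should release energy, and it expected the loss of the internal alkene to take a small part back.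

Now I need a convention: barriers are counted from the reactant at its lowest located minimum; unless something else is named they are given in electronic energy, in the gas phase, at ωB97M-V/def2-TZVP//B3LYP-D3(BJ)/def2-SVP. For this saddle point I take a 38.3 kcal/mol barrier in electronic energy above the reactant at its lowest located minimum at ωB97M-V/def2-TZVP//B3LYP-D3(BJ)/def2-SVP in the gas phase. On the climb, the blind forecast of 35.0 kcal/mol for the barrier in electronic energy above the reactant at its lowest located minimum at ωB97M-V/def2-TZVP//B3LYP-D3(BJ)/def2-SVP in the gas phase lies 3.3 kcal/mol under the calculated value. The blind forecast of -17.0 kcal/mol for the reaction energy in electronic energy between the separate, relaxed molecules of the two sides at ωB97M-V/def2-TZVP//B3LYP-D3(BJ)/def2-SVP in the gas phase lies 0.3 kcal/mol over the calculated value and counts as a hit.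

Next I change the kind of energy. With vibrations counted, going from electronic energy to electronic energy with zero-point energy at B3LYP-D3(BJ)/def2-SVP in the gas phase lowers the barrier, counted from the reactant at its lowest located minimum, by 1.5 kcal/mol. One step on, going from electronic energy to enthalpy at B3LYP-D3(BJ)/def2-SVP in the gas phase lowers the barrier, counted from the reactant at its lowest located minimum, by 1.8 kcal/mol. The free energy of activation is the free-energy gap between saddle point and reactant, enthalpy and entropy both included. Here I find a 37.7 kcal/mol barrier in free energy (harmonic, 1 atm) above the reactant at its lowest located minimum at ωB97M-V/def2-TZVP//B3LYP-D3(BJ)/def2-SVP in the gas phase. With the low modes treated after Grimme I get a 37.4 kcal/mol barrier in free energy (low modes after Grimme, 1 atm) above the reactant at its lowest located minimum at ωB97M-V/def2-TZVP//B3LYP-D3(BJ)/def2-SVP in the gas phase. The other standard state leaves me with a 37.7 kcal/mol barrier in free energy (harmonic, 1 M) above the reactant at its lowest located minimum at ωB97M-V/def2-TZVP//B3LYP-D3(BJ)/def2-SVP in the gas phase.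

Then the level: keeping the structures of the saddle point and of the minima on both sides as B3LYP-D3(BJ)/def2-SVP gave them, the barrier in electronic energy above the reactant at its lowest located minimum in the gas phase is 32.2 kcal/mol at B3LYP-D3(BJ)/def2-SVP, 33.8 kcal/mol at B3LYP/6-31G(d), 35.9 kcal/mol at PBE0-D3(BJ)/def2-SVP, 38.1 kcal/mol at ωB97X-D/def2-TZVP and 38.3 kcal/mol at ωB97M-V/def2-TZVP. Against the geometry's own level, in electronic energy in the gas phase, the change from B3LYP-D3(BJ)/def2-SVP to ωB97X-D/def2-TZVP//B3LYP-D3(BJ)/def2-SVP raises the barrier, counted from the reactant at its lowest located minimum, by 5.9 kcal/mol.

The media close the round. For acetonitrile, going from the gas phase to a conductor-like polarizable continuum model of acetonitrile at B3LYP-D3(BJ)/def2-SVP, in electronic energy, lowers the barrier, counted from the reactant at its lowest located minimum, by 1.3 kcal/mol. For toluene, going from the gas phase to the SMD (solvation model based on density) continuum model of toluene at B3LYP-D3(BJ)/def2-SVP, in electronic energy, moves the barrier, counted from the reactant at its lowest located minimum, by 0.5 kcal/mol, which counts as about the same.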